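Student: What happens, bond by bond, when this ethoxy triazine meets this alkyne, and where along the way does the barrier stand?

Tutor: Let us begin at the reactant end, where every bond is still as drawn, and read the two structures slowly. The first molecule is `CCO[c:4]1nc[cH:8][n:6][n:7]1`. It is a six-membered ring with three nitrogen atoms. C4 carries the ethoxy group and is bonded to N7, N7 is bonded to N6, and N6 is bonded to C8. The second molecule is `c1cc(C[C:3]#[CH:9])co1`. Its triple bond joins C3 and C9: C9 holds a hydrogen, and C3 is linked through a methylene group to a furan ring.

The whole step, as drawn, is `CCO[c:4]1nc[cH:8][n:6][n:7]1.c1cc(C[C:3]#[CH:9])co1>>CCO[c:4]1nc[cH:8][c:3](Cc2ccoc2)[cH:9]1.[N:6]#[N:7]`. Compare the two sides atom by atom. Two bonds form, C4-C9 and C8-C3, and two break, C4-N7 and N6-C8. N6 and N7 leave the ring as one molecule, `N#N`. C3 and C9 take their place in the six-membered ring of `CCOc1cc(Cc2ccoc2)ccn1`, which now holds one nitrogen atom. The furan ring and the ethoxy group are drawn alike on both sides.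

The step drawn here, read from left to right, is a Diels-Alder reaction of a triazine or pyridazine with an alkyne in which dinitrogen leaves in the same kinetic step. From the saddle point the path followed at this level leads down to the aromatic ring and dinitrogen; at the bicyclic adduct's geometry, far below the saddle point, it crosses a nearly flat shelf, falling only a little, without stopping at a minimum: on this path cycloaddition and loss of dinitrogen are one step.

To follow the path we need two conventions. Unless something else is named, an energy here is an electronic energy at B3LYP-D3(BJ)/def2-SVP in the gas phase and a barrier is counted from the complex of the two partners. By bond order is meant the Wiberg bond order in the IAO basis, by charge the IAO charge.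

With that settled, keep your eye on the ring atoms C4 and C8 and on the alkyne atoms C9 and C3. Where does the transition state lie? The transition state is reached at 16% of the stretch of the path in which the bonds change. The four bonds to read there are C4-C9, C8-C3, C4-N7 and N6-C8. The point at 16% of the stretch of the path in which the bonds change has an electronic energy at B3LYP-D3(BJ)/def2-SVP in the gas phase of 31.0 kcal/mol above the complex of the two partners, with 2.12 Å for C4-C9 (bond order 0.35), 2.11 Å for C8-C3 (0.38), 1.39 Å for C4-N7 (1.16), 1.38 Å for N6-C8 (1.25). For this step the calculation finds a barrier of 31.0 kcal/mol in electronic energy above the complex of the two partners at B3LYP-D3(BJ)/def2-SVP in the gas phase. Beside that stands a barrier of 32.5 kcal/mol in electronic energy above the complex of the two partners at ωB97M-V/def2-TZVP//B3LYP-D3(BJ)/def2-SVP in the gas phase. How far have the bond changes come at the transition state? Judged by how far the bond changes have come at the transition state, 22% on average (under 40% early, over 60% late), the transition state is early; the per cent of the stretch says where it lies on the way, which is another measure.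

Now to the sequence of the four bonds. Do the two new bonds change together or one after the other? Along the path C8-C3 and C4-C9 change together. And the two bonds that break? Along the path C4-N7 and N6-C8 change together. How do the two pairs stand against each other? Along the path C4-C9 changes before C4-N7, and along the path N6-C8 lags behind C8-C3. Where does each pair reach the middle of its change? C4-C9 has made half of its change by 27% of the stretch of the path in which the bonds change, and C4-N7 has made half of its change by 69% of that stretch. The path runs in two stages through a single transition state, with no minimum between them.

Turn now to C4-N7 and N6-C8 in the ring. The point at 75% of the stretch of the path in which the bonds change has an electronic energy at B3LYP-D3(BJ)/def2-SVP in the gas phase of 14.3 kcal/mol below the complex of the two partners, with 1.48 Å for C4-C9 (bond order 1.07), 1.47 Å for C8-C3 (1.09), 1.82 Å for C4-N7 (0.51), 1.76 Å for N6-C8 (0.60). The path goes on beyond the point at 75% of that stretch: the energy there is still 77.3 kcal/mol above the minimum at the product end of the path. The step comes with a -91.6 kcal/mol reaction energy in electronic energy between the minima at the two ends of the path at B3LYP-D3(BJ)/def2-SVP in the gas phase.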